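`C=C(C)[N:3](O)[O:2][CH3:8]`

Three groups sit on N3 in the reaction as drawn, `C=C(C)[N:3](O)[O:2][CH3:8]>>C=C(C)[N+:3](O)([O-:2])[CH3:8]`: a hydroxy group, an isopropenyl group bound through its central alkene carbon, and the oxygen O2, which in turn carries the methyl carbon C8. The class of this step gathers steps that start from one molecule, drawn from two public data sets and recomputed alike, in each of which, as here, a carbon-nitrogen bond forms and a carbon-oxygen bond breaks. The sorting looks at the changing bonds and at which of them share an atom, at nothing beyond in the molecule; the members hold up to 10 non-hydrogen atoms. The reactant is a neutral, open-chain molecule in which N3 has three single bonds and carries no formal charge. O2 stands between N3 and C8 with one single bond to each, and C8 has three hydrogens besides. Next to N3 lies the alkene carbon, which holds a methylene end through its double bond and a methyl group of its own. In this step C8 shifts from O2 to N3: the C8-O2 bond breaks and the C8-N3 bond forms. At the saddle point C8, N3 and O2 form a ring of three atoms. The product is new in its C8-N3 bond: N3 now bears the methyl group and a formal positive charge, and O2, bound to N3 alone, bears a formal negative charge. Counted from the minimum at the reactant end of the path: electronic energies, gas phase, geometries from B3LYP-D3(BJ)/def2-SVP throughout. This step's barrier is 72.8 kcal/mol at M06-2X/def2-TZVP and 70.1 kcal/mol at ωB97M-V/def2-TZVP: it moves by -2.7 kcal/mol. Eight of ten of the 120 steps of its class computed alike show a move between -3.1 kcal/mol and -0.2 kcal/mol, with a median of -2.3 kcal/mol: this step lies inside that span. Take the barrier at M06-2X/def2-TZVP of a next step computed alike and add the median of its class; the barrier at ωB97M-V/def2-TZVP should lie within 2.1 kcal/mol of that: the sum lay that near in eight of ten or more of the steps counted. With nothing added this step's barriers at M06-2X/def2-TZVP and at ωB97M-V/def2-TZVP lie 2.7 kcal/mol apart; adding the median gives 70.5 kcal/mol and leaves 0.4 kcal/mol: within the allowance. This step is itself among the 120 steps counted.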